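How high is the barrier in these two amides? Turn to the drawings and read them before you think about any energy. You have compound P, `c1cc(Cl)ccc1[C@@H]([C:4](=[O:2])[NH:3][c:5]1sccn1)CC(C)C`, and you have compound Q, `C(F)(c1c(Cl)ccc(c1)NC(=O)Nc1ccc(-n2c3c(cc2)[c:7](ncn3)[NH:6][C:10](=[O:8])C)cc1)(F)F`.

In each the step is a rotation around the carbon-nitrogen bond of an N-aryl amide. Look at what the two share at the moving part. In both, a carbonyl carbon, C4 or C10, holds a doubly bonded oxygen, O2 or O8, and a nitrogen, N3 or N6. That nitrogen carries a hydrogen, H3 or H6, and an aromatic ring, reached through C5 or C7.

Now look at what sets them apart. C4 bears a branched carbon with a chlorophenyl ring and an isobutyl chain, whereas C10 bears a methyl group. C5 belongs to a thiazole ring and sits between its nitrogen and its sulfur, whereas C7 belongs to a pyrimidine ring fused to a pyrrole ring, whose nitrogen carries a phenyl ring with a urea arm.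

The origin of energies and structures is a neural network potential named OrbMol v2. What happens around the axis of compound P? C5 and H3 of compound P trade places: C5 is on the side of O2 in the form it leaves, H3 in the form it reaches. C4-N3 of compound P moves from 1.37 Å through 1.45 Å in the transition state to 1.38 Å. N3-C5 of compound P turns as well on the way. What does the turn cost you?

Gas-phase electronic energy is meant, counted from the starting form. You reach a saddle point 17.8 kcal/mol above the start for compound P. One starting conformer of each molecule was followed. Counted from the start, the final form of compound P is 5.4 kcal/mol higher.

Move on to the second drawing, and follow the same atoms. In the form it leaves H6 of compound Q stands on the side of O8, and in the form it reaches C7 does. C10-N6 of compound Q reads 1.46 Å at the saddle, against 1.40 Å in the form it leaves and 1.39 Å in the form it reaches. You make a climb of 12.7 kcal/mol to the saddle point for compound Q. The end of compound Q lies 5.8 kcal/mol above the start.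

The potential imitates ωB97M-V/def2-TZVPD. A word on the search itself. A single saddle point was computed in each molecule, and others may exist. Which molecule asks you for the steeper climb? Compound P has the higher barrier, 5.1 kcal/mol above that of compound Q. Look back at the groups on C4 and C10, and at the rings on N3 and N6. These are different molecules, so a gap in barrier need not come from the axis alone.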